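How much does the barrier of this step depend on the level of theory?

Let's begin with the groups around the reacting atoms. In `CC(=O)[N-:5]/[N+:9](C)=[N:3]/C(F)(F)F`, N5 bears the acetyl group and a formal negative charge, N9 bears a methyl group and a formal positive charge, and N3 bears the trifluoromethyl group. In `CS[C:6]#[CH:8]`, C6 bears the methylthio group and C8 bears a hydrogen. The whole step as drawn is `CC(=O)[N-:5]/[N+:9](C)=[N:3]/C(F)(F)F.CS[C:6]#[CH:8]>>CS[C:6]1=[CH:8][N:3](C(F)(F)F)[N:9](C)[N:5]1C(C)=O`. As drawn, from left to right, this step is a 1,3-dipolar cycloaddition of an azimine to an alkyne.

Now read across the arrow. Two bonds form, N3-C8 and N5-C6. N3-N9 is drawn double on the left and drops to a single bond. The triple bond between C6 and C8 is drawn double in the product, which holds a five-membered ring of C6, C8, N3, N9 and N5. At the saddle point, the reacting atoms form a ring of five atoms.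

That saddle point and the minima on both sides were optimised at B3LYP-D3(BJ)/def2-SVP. Every other level in this answer is a single point on those same structures. Two questions are open. Which way does each of these levels shift the barrier, and by how much? And what barrier does each one give?

For the energies, what follows is electronic energy at B3LYP-D3(BJ)/def2-SVP in the gas phase wherever nothing else is named, with each barrier counted from the separated molecules.

We'll take the shifts one level at a time, and we'll place the two basis sets of M06-2X/6-31G(d) and M06-2X/def2-TZVP side by side. For the first of this pair, in electronic energy in the gas phase, the change from B3LYP-D3(BJ)/def2-SVP to M06-2X/6-31G(d)//B3LYP-D3(BJ)/def2-SVP raises the barrier, counted from the separated molecules, by 1.7 kcal/mol. For the second, in electronic energy in the gas phase, the change from B3LYP-D3(BJ)/def2-SVP to M06-2X/def2-TZVP//B3LYP-D3(BJ)/def2-SVP raises the barrier, counted from the separated molecules, by 6.6 kcal/mol. Turning to the third single point, in electronic energy in the gas phase, the change from B3LYP-D3(BJ)/def2-SVP to PBE0-D3(BJ)/def2-SVP//B3LYP-D3(BJ)/def2-SVP lowers the barrier, counted from the separated molecules, by 1.2 kcal/mol. And for the fourth, in electronic energy in the gas phase, the change from B3LYP-D3(BJ)/def2-SVP to ωB97M-V/def2-TZVP//B3LYP-D3(BJ)/def2-SVP raises the barrier, counted from the separated molecules, by 6.3 kcal/mol.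

What are the barriers themselves, in that same order, with the level of the geometry in front? Keeping the structures of the saddle point and of the minima on both sides as B3LYP-D3(BJ)/def2-SVP gave them, the barrier in electronic energy above the separated molecules in the gas phase is 6.7 kcal/mol at B3LYP-D3(BJ)/def2-SVP, 8.4 kcal/mol at M06-2X/6-31G(d), 13.3 kcal/mol at M06-2X/def2-TZVP, 5.5 kcal/mol at PBE0-D3(BJ)/def2-SVP and 13.0 kcal/mol at ωB97M-V/def2-TZVP.

Now for the two ends of the step: what separates the relaxed reactants from the relaxed product at each level? We keep the same order here too. The starting entry is a reaction energy of -67.2 kcal/mol in electronic energy between the separate, relaxed molecules of the two sides at B3LYP-D3(BJ)/def2-SVP in the gas phase. Next come a reaction energy of -72.0 kcal/mol in electronic energy between the separate, relaxed molecules of the two sides at M06-2X/6-31G(d)//B3LYP-D3(BJ)/def2-SVP in the gas phase and a reaction energy of -63.4 kcal/mol in electronic energy between the separate, relaxed molecules of the two sides at M06-2X/def2-TZVP//B3LYP-D3(BJ)/def2-SVP in the gas phase. The remaining two entries are a reaction energy of -76.1 kcal/mol in electronic energy between the separate, relaxed molecules of the two sides at PBE0-D3(BJ)/def2-SVP//B3LYP-D3(BJ)/def2-SVP in the gas phase and a reaction energy of -65.1 kcal/mol in electronic energy between the separate, relaxed molecules of the two sides at ωB97M-V/def2-TZVP//B3LYP-D3(BJ)/def2-SVP in the gas phase.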